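`c1cn[n:5][c:7]([N:6]=[N+:1]=[N-:8])c1`

One bond has to be made here, N5-N8, and as drawn no bond has to be broken. We write the step on the board, labels and all: `c1cn[n:5][c:7]([N:6]=[N+:1]=[N-:8])c1>>c1cn[n:5]2[n:8][n:1][n:6][c:7]2c1`. As drawn, from left to right, this step is an azide-tetrazole ring closure.

We take the left side slowly. The six-membered ring holds two adjacent nitrogens. One of them is N5, bonded to C7. C7 carries a chain of three nitrogens: N6 is bonded to the ring carbon, then comes N1 with a formal positive charge, then N8 with a formal negative charge at the open end of the chain.

Now the right side. A five-membered ring stands fused to the six-membered one. N6, N1 and N8 all belong to that new ring, and N8 is bonded to N5. The ring closes between the open end of the chain and the ring nitrogen next to the carbon that carries it. N5 and C7 are the two atoms the rings share.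

We fix our conventions now: unless something else is named, an energy here is an electronic energy at B3LYP-D3(BJ)/def2-SVP in the gas phase, and a barrier is counted from the minimum at the reactant end of the path. And one more for the board: bond orders are Wiberg bond orders in the IAO basis.

We walk the path from the reactant end with our eyes on N5 and N8. 2% into the stretch of the path in which the bonds change, the electronic energy at B3LYP-D3(BJ)/def2-SVP in the gas phase stands at 14.1 kcal/mol above the minimum at the reactant end of the path; N5-N8 is 2.45 Å long (bond order 0.10).

Where does the transition state lie? The transition state lies at 35% of the stretch of the path in which the bonds change. How far has the bond change come at that saddle point? Judged by how far the bond change has come at the transition state, 27% (under 40% early, over 60% late), the transition state is early; the per cent of the stretch says where it lies on the way, which is another measure. How high is the barrier to it? The climb comes out as a barrier in electronic energy above the minimum at the reactant end of the path at B3LYP-D3(BJ)/def2-SVP in the gas phase that comes to 18.2 kcal/mol. Next to it we write a barrier in electronic energy above the minimum at the reactant end of the path at ωB97M-V/def2-TZVP//B3LYP-D3(BJ)/def2-SVP in the gas phase that comes to 18.8 kcal/mol.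

Where on the stretch does N5-N8 reach the middle of its change? N5-N8 is half changed at 59% of the stretch of the path in which the bonds change. The path runs in one stage.

We turn to N5 and N8 once more. 96% into the stretch of the path in which the bonds change, the electronic energy at B3LYP-D3(BJ)/def2-SVP in the gas phase stands at 0.8 kcal/mol below the minimum at the reactant end of the path; N5-N8 is 1.44 Å long (bond order 1.10). The point at 96% of that stretch is not the path's end: its energy stands 4.6 kcal/mol above the minimum at the product end of the path. The calculation gives a -5.4 kcal/mol reaction energy in electronic energy between the minima at the two ends of the path at B3LYP-D3(BJ)/def2-SVP in the gas phase.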